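We start with the bonds in `O=C(OC(C)(C)C)NCCOc1ccc(N(C(N[C@@H](C)c2ccccc2)=O)C[CH:4]=[CH2:7])[c:9]c1OC>>c1cccc([C@@H](NC(=O)N2c3[c:9]([CH2:7][CH:4]C2)c(c(OCCNC(OC(C)(C)C)=O)cc3)OC)C)c1`: C7-C9 forms, and no bond breaks. C7-C4 becomes a single bond. What happens here is an attack of an aryl radical on an allyl group that makes a six-membered ring.

Let us look at what sits around the reacting atoms. C9 is a ring carbon with an open valence, flanked by the ring carbon that carries the methoxy group and the ring carbon that carries the nitrogen. That nitrogen also carries a carbonyl group and the allyl group, whose methylene is bonded to C4. C7 is the terminal carbon of the allyl group. In the product, the open valence stands on C4.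

So we have two questions about geometry. How close are C7 and C9 at the saddle, and how much has C7-C4 stretched there? Our reference for the double bond is C7-C4 at 1.32 Å at the path's reactant end. The computed structure has C7-C9 at 2.32 Å at the transition state and C7-C4 at 1.35 Å at the saddle point. The new ring carries a C7-C9 distance of 1.51 Å in the path's last minimum and C7-C4 at 1.49 Å at the end of the path.

Now for the energies: what is the barrier, and where does the step finish? Before any number, we write up the setting: gas-phase electronic energy, with barriers counted from the starting minimum. Both geometries and energies were computed with a neural network potential named OrbMol v2. The calculation finds a barrier of 4.3 kcal/mol. For the step as a whole, we note a reaction energy of -40.6 kcal/mol, between the two end minima. The path began from a single initial conformer. The potential approximates ωB97M-V in def2-TZVPD.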